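Groups at the reacting atoms in `[H]/[N:8]=[CH:1]/[N:5](N)[CH2:2]C>>C[CH2:2][NH:8]/[CH:1]=[N:5]/N`: N5 carries an amino group and an ethyl group, C1 carries one hydrogen, and N8 carries one hydrogen. This step is classed by the bonds that change in it: a carbon-nitrogen bond forms, a carbon-nitrogen bond breaks, a carbon-nitrogen single bond becomes a double bond and a carbon-nitrogen double bond becomes a single bond; the other members are steps that start from one molecule, taken from two public data sets and computed anew, that share this pattern. In the steps of one class the same bonds change and the same ones share an atom; the members have at most 9 non-hydrogen atoms.

Note to self, reading the reactant atom by atom: it is one acyclic molecule, and its centre is C1, joined to two nitrogens. N8 is the imine nitrogen, double-bonded to C1. N5 is single-bonded to C1 and has three bonds to non-hydrogen atoms, to C1, to C2 and to the amino nitrogen, so it has no hydrogen of its own. C2 is the methylene end of the ethyl group, and a methyl group hangs on it. The whole ethyl group is what changes place here, from one nitrogen on C1 to the other. C2-N5 breaks and the new bond C2-N8 forms. C1-N8 drops to a single bond, and N5-C1 rises to a double bond. At the saddle point the reacting atoms C1, N5, C2 and N8 form a ring of four atoms. New in the product `C[CH2:2][NH:8]/[CH:1]=[N:5]/N`: N8 now bears the ethyl group beside its hydrogen, and N5 bears only the amino group besides its double bond to C1.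

Geometries from B3LYP-D3(BJ)/def2-SVP; on them electronic energies in the gas phase, barriers from the minimum at the reactant end of the path. 72.0 kcal/mol at B3LYP-D3(BJ)/def2-SVP, 76.5 kcal/mol at ωB97M-V/def2-TZVP: this step's barrier moves by +4.5 kcal/mol between the two. Eight of ten of the 83 steps of its class computed alike show a move between -2.2 kcal/mol and +4.5 kcal/mol, with a median of -0.6 kcal/mol: this step lies at the upper edge of that span. The class moves by -0.6 kcal/mol in the median, by less than its allowance; on a single step the median may help or not; the barrier at ωB97M-V/def2-TZVP of a next step computed alike is estimated by its barrier at B3LYP-D3(BJ)/def2-SVP with the class's median added, give or take 5.1 kcal/mol: in the class itself that held for eight of ten or more of the steps. This step's own two misses: 4.5 kcal/mol with nothing added, 5.1 kcal/mol with the median added (71.4 kcal/mol against 76.5 kcal/mol); the second is within the allowance; here the barrier at B3LYP-D3(BJ)/def2-SVP taken as it is lies nearer than the sum. This step belongs to the 83 steps counted.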